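The left side of `Brc1ccc(S[C:6]([O:9][CH2:5][CH:4]=[CH2:7])=[S:3])cc1>>Brc1ccc(S[C:6](=[O:9])[S:3][CH2:7][CH:4]=[CH2:5])cc1` centres on C6, which bears three groups: a double bond to S3, a single bond to O9, and a sulfur carrying a benzene ring with bromine para to that sulfur. O9 carries an allyl chain: C5 is the methylene carbon on oxygen, C4 is the middle carbon with one hydrogen, and C7 is the alkene end with two hydrogens.

The step drawn here, read from left to right, is a concerted [3,3] rearrangement of an O-allylic thiono compound to the S-allylic thiolo compound.

S3-C7 forms and O9-C5 breaks. C6-O9 rises to a double bond, and S3-C6 drops to a single bond. C5-C4 rises to a double bond, and C4-C7 drops to a single bond. At the saddle point the six reacting atoms form a ring, boat in shape. The product has a carbonyl group at C6, flanked by two sulfurs, and its allyl chain hangs on S3 through C7, with C5 now the alkene end.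

The geometries come from B3LYP-D3(BJ)/def2-SVP; the barriers, electronic energies in the gas phase, count from the reactant at its lowest located minimum. At B3LYP-D3(BJ)/def2-SVP this step's barrier is 26.3 kcal/mol, at ωB97M-V/def2-TZVP 31.5 kcal/mol: a move by +5.2 kcal/mol. That move has a median of +5.1 kcal/mol in its class (201 steps computed alike) and runs from +4.1 kcal/mol to +5.8 kcal/mol in eight of ten: this step lies inside that span. The barrier at ωB97M-V/def2-TZVP of a next step computed alike is estimated by its barrier at B3LYP-D3(BJ)/def2-SVP with the class's median added, give or take 1.0 kcal/mol: the sum lay that near in eight of ten or more of the steps counted. Taken as it is, this step's barrier at B3LYP-D3(BJ)/def2-SVP misses the one at ωB97M-V/def2-TZVP by 5.2 kcal/mol; the class's median added gives a sum of 31.4 kcal/mol, 0.1 kcal/mol away: within the allowance. This step belongs to the 201 steps counted.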